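`[CH:8]#[CH:1].FC(F)[S:6][OH:9]`

Bonds to make: C8-H9 and C1-S6; bond to break: O9-H9; all three can be read off `[CH:8]#[CH:1].FC(F)[S:6][OH:9]>>FC(F)[S@@:6]([CH:1]=[CH2:8])=[O:9]`. As drawn, from left to right, this step is a syn addition of a sulfenic acid to an alkyne over five centres, giving the vinyl sulfoxide. The alkyne is plain acetylene, `[CH:8]#[CH:1]`: C8 and C1 joined by a triple bond, one hydrogen on each. The acid is `FC(F)[S:6][OH:9]`. Its sulfur, S6, carries a difluoromethyl group and O9, and O9 carries H9, the hydrogen that has to travel. In the product, `[CH2:8]=[CH:1][S@@:6](=[O:9])C(F)F`, C1 bears S6 and its own hydrogen, C8 is a methylene end holding the former H9, C8-C1 is drawn double, and O9, with its hydrogen gone, is drawn doubly bonded to S6, which now has three neighbours. Both barriers are electronic energies in the gas phase, counted from the separated molecules, on geometries from B3LYP-D3(BJ)/def2-SVP. Between B3LYP/def2-SVP and B3LYP-D3(BJ)/def2-SVP this step's barrier moves by -4.3 kcal/mol: from 13.9 kcal/mol to 9.6 kcal/mol. In its class 338 steps are computed alike, median move -6.4 kcal/mol; eight of ten are found in the span from -9.1 kcal/mol to -5.1 kcal/mol: this step lies over the upper end of that span. The barrier at B3LYP-D3(BJ)/def2-SVP of a next step computed alike is estimated by its barrier at B3LYP/def2-SVP with the class's median added, give or take 2.7 kcal/mol: eight of ten or more of the steps counted came within the allowance. The bare distance between this step's two barriers is 4.3 kcal/mol; the class's median added gives a sum of 7.5 kcal/mol, 2.1 kcal/mol away: within the allowance; the allowance is the longer of the span's two sides from the median, so a step beyond the end nearer the median can still lie within the allowance. This step belongs to the 338 steps counted.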